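Look at the step on the board with me: `COC[N:5]=[N+:2]=[N-:3].CCC[C:9](C)=[CH2:4]>>CCC[C@:9]1(C)[N:3]=[N:2][N:5](COC)[CH2:4]1`. Someone who sees only these structures would notice at once that neither partner carries strong activation. As drawn, from left to right, this step is a 1,3-dipolar cycloaddition of an azide to an alkene. Partner A is `COC[N:5]=[N+:2]=[N-:3]`, which bears N2, N3 and N5, and partner B is `[CH2:4]=[C:9](C)CCC`, which bears C4 and C9.

Now read the labels off the drawing with me. On the azide, N5 carries the methoxymethyl group, N2 stands in the middle and N3 is the free terminal nitrogen. On the alkene, C4 is the terminal methylene carbon and C9 carries a methyl group and a propyl group. Which bonds must form? N5 joins C4 and N3 joins C9. Two bonds form, so a five-membered ring closes, with N3, N2, N5, C4 and C9 as its members. In the drawn product, C9 still carries both of its alkyl groups, N5 still carries the methoxymethyl group, and N2 and N3 are doubly bonded within the ring.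

Now follow the forecaster, who has no calculation at hand. What should the barrier look like? The forecaster reasoned that the lack of activation on both sides should govern its height, and it argued that the disubstituted carbon should add to it. What about the lengths of the new bonds? The forecaster expected N5-C4 to be the shorter bond at the unsubstituted terminal carbon. The forecaster expected N3-C9 to be the longer bond at the carbon with two alkyl groups. It reasoned that the terminal nitrogen should be the less nucleophilic end in this pairing. And where along the path should the saddle point lie? The forecaster judged the step strongly exothermic, and it concluded that the transition state should lie early. It pictured both bonds still distant from their final lengths.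

Let us go to the calculation. What does the path look like? The path runs in one stage, and the saddle point on it has a single imaginary frequency of 365i cm-1.

Take the bond to the methylene carbon. The optimised structure has an N5-C4 distance of 2.16 Å at the transition state. The forecast of 2.15 Å for N5-C4 was 0.01 Å too short, which counts as a hit. Now the bond to the carbon with the two alkyl groups: there you find an N3-C9 distance of 2.16 Å. The forecast of 2.35 Å for N3-C9 was 0.19 Å too long. Where do the two bonds finish? The ring closes with an N5-C4 distance of 1.46 Å at the product end of the path and an N3-C9 distance of 1.50 Å. How does the imaginary mode share out the motion? N5-C4 makes up 43% of the stretching of the two forming bonds in the imaginary mode, and N3-C9 makes up 57% of the stretching of the two forming bonds in the imaginary mode.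

Bond orders give you a second gauge. By bond order is meant the Wiberg bond order in the IAO basis, by charge the IAO charge, at B3LYP-D3(BJ)/def2-SVP. At the saddle point you have a bond order of 0.33 for N5-C4 at the transition state and a bond order of 0.34 for N3-C9. Inside the partners the same structure has a bond order of 1.41 for N5-N2, a bond order of 1.52 for C4-C9 and a bond order of 2.10 for N2-N3. How far along the way is that? N5-C4 stands at 34% of its change in bond order, and N3-C9 stands at 35% of its change in bond order. The two forming bonds have made 35% of their change in bond order on average, with a synchronicity of 0.98 at the transition state. The blind forecast that the transition state would be early holds: this is an early transition state.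

Does charge cross between the partners at this point? Partner B has given up 0.07 e of charge at the transition state, and partner A has taken up 0.07 e of charge at the transition state. Now the frontier orbitals of the separate partners. The gap from the HOMO of partner A to the LUMO of partner B at B3LYP-D3(BJ)/def2-SVP, 7.8 eV, is larger than the gap from the HOMO of partner B to the LUMO of partner A at B3LYP-D3(BJ)/def2-SVP, 5.9 eV.

Time for the energies. The level is ωB97M-V/def2-TZVP//B3LYP-D3(BJ)/def2-SVP in the gas phase, the energies are given in electronic energy and a barrier is counted from the separated molecules, unless something else is named. What does the reshaping of the partners cost? The electronic distortion energy of partner B at B3LYP-D3(BJ)/def2-SVP in the gas phase, 7.9 kcal/mol, is smaller than that of partner A, 22.3 kcal/mol. The 22.3 kcal/mol of electronic energy to distort partner A, the 7.9 kcal/mol of electronic energy to distort partner B and the electronic interaction energy of -15.1 kcal/mol between them add up to the barrier of 15.1 kcal/mol in electronic energy above the separated molecules at B3LYP-D3(BJ)/def2-SVP in the gas phase. Between the two ends of the step stands a reaction energy of -34.1 kcal/mol at ωB97M-V/def2-TZVP//B3LYP-D3(BJ)/def2-SVP in the gas phase, in electronic energy, between the separate, relaxed molecules of the two sides. And how high is the barrier? Level after level on the same structures (the saddle point and the minima on both sides, from B3LYP-D3(BJ)/def2-SVP), the barrier in electronic energy above the separated molecules in the gas phase reads 15.1 kcal/mol at B3LYP-D3(BJ)/def2-SVP, 19.5 kcal/mol at B3LYP-D3(BJ)/def2-TZVP, 15.0 kcal/mol at PBE0-D3(BJ)/def2-SVP, 23.5 kcal/mol at ωB97X-D/def2-TZVP and 21.5 kcal/mol at ωB97M-V/def2-TZVP. The blind forecast of 22.0 kcal/mol for the barrier in electronic energy above the separated molecules at ωB97M-V/def2-TZVP//B3LYP-D3(BJ)/def2-SVP in the gas phase was 0.5 kcal/mol too high, which counts as a hit.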